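Reading `[H]/N=[C:8]1/[CH2:5][C:4]1(C)[OH:9]>>C[C:4](=[O:9])[CH:5]=[C:8]=N.[H][H]` for the bonds that have to be made and broken, by label: H9-H5 forms, while C5-H5, C4-C8 and O9-H9 break. In this step a hydrogen-hydrogen bond forms, a carbon-carbon bond breaks, a carbon-hydrogen bond breaks, a hydrogen-oxygen bond breaks, a carbon-carbon single bond becomes a double bond and a carbon-oxygen single bond becomes a double bond; the steps of its class, steps that start from one molecule, taken from two public data sets and computed anew, all share this pattern of bonds between the same elements. The class takes in which changing bonds share an atom and leaves out all else in a structure; in size the members go up to 8 non-hydrogen atoms.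

Note to self, start with the reactant: one molecule, built on a three-membered carbon ring of C5, C4 and C8. Each ring carbon carries something different. C8 has no hydrogen on it and sits in a double bond to a nitrogen bearing one hydrogen, an imine. C5 is the ring's methylene, and H5 is one of its two hydrogens. C4 has no hydrogen of its own; it bears a methyl group and the hydroxyl oxygen O9, with H9 on that oxygen. H5 and H9 start on different atoms, C5 and O9, and C5 is bonded directly to C4, the carbon holding O9. Breaking C4-C8 opens the ring, leaving C5 as the link between C4 and C8. C5-C8 rises to a double bond, and C4-O9 rises to a double bond. New in the open-chain product: C4 is a ketone carbon, C5 bears a single hydrogen, and C8 has double bonds on both sides, to C5 and to the nitrogen. H5 and H9 leave as dihydrogen, the second product. At the saddle point the reacting atoms H5, C5, C8, C4, O9 and H9 form a ring of six atoms.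

Measured from the minimum at the reactant end of the path, the two barriers share one level, B3LYP-D3(BJ)/def2-SVP, which also gave geometries and harmonic frequencies; the gas counts as ideal, 1 atm, 298.15 K; in this class one molecule passes through the saddle point. Zero-point energy, thermal enthalpy and entropy all change on the way up; the first two changes, and minus the temperature times the third, make the electronic barrier a free energy of activation. -7.1 kcal/mol: that is the correction of this step, whose barrier is 69.6 kcal/mol in electronic energy and 62.5 kcal/mol in free energy. Taken alone the entropy term amounts to -0.5 kcal/mol; with one molecule, translation is kept and rotation nearly so, and what changes is vibration. Counted over 41 of the class's steps, the correction has a median of -7.5 kcal/mol; the middle four fifths reach from -8.7 kcal/mol to -5.5 kcal/mol; the step told here lies inside that range. For a further step of the class: its electronic barrier less 7.5 kcal/mol, margin 2.0 kcal/mol: enough in at least four of five counted steps. Tried on this step: 69.6 kcal/mol with 7.5 kcal/mol taken off comes to 62.1 kcal/mol; the calculation gives 62.5 kcal/mol: 0.4 kcal/mol off, inside the margin. This step's electronic barrier is better taken from ωB97M-V/def2-TZVP, which on the same geometries gives 80.0 kcal/mol.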